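`C[Si](C)(C)[N:7]=[N+:6]=[N-:3].c1cc([C:5]#[CH:9])ccn1>>C[Si](C)(C)[n:7]1[n:6][n:3][cH:9][c:5]1-c1ccncc1`

`FC(F)(F)c1ccc([N:7]=[N+:6]=[N-:3])cc1.c1cc([C:5]#[CH:9])ccn1>>FC(F)(F)c1ccc(-[n:7]2[n:6][n:3][cH:9][c:5]2-c2ccncc2)cc1`

Each of the two reactions drawn here, read from left to right, is a 1,3-dipolar cycloaddition of an azide to an alkyne.

One group separates the two reactions: the substituent on N7 of the azide. In the trimethylsilyl member, N7 is bonded to the silicon of a trimethylsilyl group, a silicon atom carrying three methyl groups. In the 4-(trifluoromethyl)phenyl member, N7 is bonded to a carbon of a benzene ring, and a trifluoromethyl group sits on the ring carbon opposite that position. The rest of each azide is the same chain of three nitrogens, N7, N6 and N3, with N3 at the free end and N6 carrying the formal positive charge. The partner is the same molecule in both members: a pyridine ring that carries an alkyne on the carbon opposite the ring nitrogen. C5 is the alkyne carbon bonded to the pyridine ring, and C9 is the terminal carbon, which carries a hydrogen. In both members two bonds form: N7-C5 and N3-C9. No bond breaks in the drawing. The C5-C9 triple bond becomes a ring bond of the product. The varied group sits directly on N7, an atom that gains a bond. Each product holds a new ring of five atoms. Around it run N7, N6, N3, C9 and C5. N7 keeps the varied group, C5 keeps the pyridine ring, and C9 keeps its hydrogen.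

Electronic energy and the gas phase hold for every barrier here; the geometries come from B3LYP-D3(BJ)/def2-SVP for both levels; gaps of 1.0 kcal/mol or less are left uncalled; either member's barrier starts from the separated molecules.

The trimethylsilyl member's barrier stands at 14.2 kcal/mol and the 4-(trifluoromethyl)phenyl member's at 11.8 kcal/mol at B3LYP-D3(BJ)/def2-SVP: the two lie 2.4 kcal/mol apart, and the 4-(trifluoromethyl)phenyl member has the lower barrier.

At ωB97M-V/def2-TZVP the calculation gives 20.2 kcal/mol for the trimethylsilyl member and 18.1 kcal/mol for the 4-(trifluoromethyl)phenyl member; the gap is 2.1 kcal/mol, and the lower barrier is the 4-(trifluoromethyl)phenyl member's.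

The change from B3LYP-D3(BJ)/def2-SVP to ωB97M-V/def2-TZVP moves the trimethylsilyl member's barrier by +6.0 kcal/mol and the 4-(trifluoromethyl)phenyl member's by +6.3 kcal/mol; the gap between the two, counted as the 4-(trifluoromethyl)phenyl member's barrier less the trimethylsilyl member's, changes from -2.4 kcal/mol to -2.1 kcal/mol, by 0.3 kcal/mol.

For the 420 pairs counted in this class, which 327 reactions make up, a gap moves by 0.4 kcal/mol in the median where a barrier moves by 6.0 kcal/mol (sizes alone), and by 0.7 kcal/mol or less in eight pairs of ten; the order that is called at B3LYP-D3(BJ)/def2-SVP, in 226 pairs, stands at ωB97M-V/def2-TZVP in 192, is turned round in 1 and is too close to call in 33; the count holds this pair too.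

Turning to a further pair of the class, what the gap is at B3LYP-D3(BJ)/def2-SVP serves as the estimate at ωB97M-V/def2-TZVP, and 0.7 kcal/mol is what eight of ten keep within; the barriers themselves move at least twice as far: 6.0 kcal/mol in the median against 0.4 kcal/mol; the 0.7 kcal/mol comes from the spread of the gaps' moves and holds nothing of the error of either level.

For this pair the gap's move is 0.3 kcal/mol: within the 0.7 kcal/mol of eight in ten; and the order stands: the lower barrier is the 4-(trifluoromethyl)phenyl member's at B3LYP-D3(BJ)/def2-SVP and at ωB97M-V/def2-TZVP.

How often such an estimate holds was counted on some computed cases of the class; for further cases it may hold less often.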